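Looking at `COC(=O)CC[C@@H:8]([CH2:4]C)[O:7][C:2](SC)=[S:9]>>COC(=O)CC/[CH:8]=[CH:4]\C.CS[C:2](=[O:7])[SH:9]`, the forecaster reasoned that S9 would reach back across a ring of six atoms to pull H4 off C4. The step drawn here, read from left to right, is a Chugaev elimination.

Before anything else, what does the drawing itself settle? C8 carries O7 and the chain that ends in the methyl ester. O7 is joined to C2, and C2 bears S9 as well as the methylthio group. C4 is bonded to C8 and carries H4 and a methyl group. H4-S9 forms, while H4-C4 and C8-O7 break. C4-C8 rises to a double bond, O7-C2 rises to a double bond, and C2-S9 drops to a single bond. That much needs no calculation. Three things do have to be known beyond it: how high the climb is, how long the changing bonds are at the top, and what the top looks like.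

The forecaster thought the methylthio group on C2 should make S9 a reasonable acceptor of hydrogen. The forecaster reasoned that C8 would have ordinary alkyl substitution alone to help the breaking carbon-oxygen bond. It reasoned that no catalyst would help either, and it guessed a barrier on those grounds. The forecaster expected the hydrogen transfer to be well advanced at the top, and it guessed a length for H4-C4 to go with that. The forecaster expected C8-O7 to be stretched considerably and yet unbroken at the top. The forecaster reasoned that the heavy-atom cleavage and the hydrogen transfer should both be well advanced while the alkene should still be incomplete, and it concluded that the transition state would be central.

Is there a saddle point to measure at all? The calculation locates one with a single imaginary frequency of 303i cm-1. What moves in that mode? Of the stretching of the three forming and breaking bonds in the imaginary mode, H4-S9 makes up 46%. Of the stretching of the three forming and breaking bonds in the imaginary mode, C8-O7 makes up 34%.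

How far has H4 moved from C4? The path begins with H4-C4 measuring 1.10 Å at the reactant end of the path and arrives at H4-C4 measuring 1.22 Å at the transition state. The forecast of 1.40 Å for H4-C4 came out 0.18 Å too long.

And the bond from C8 to O7? The optimised structures have C8-O7 measuring 1.47 Å at the reactant end of the path and then C8-O7 measuring 2.19 Å at the transition state. For the carbon-oxygen distance, the forecast of 1.95 Å for C8-O7 came out 0.24 Å too short.

How near has S9 come to H4? The saddle point has H4-S9 measuring 1.87 Å, against H4-S9 measuring 1.36 Å at the product end of the path.

Distances alone are open to doubt as a measure of bonding, so a second measure is needed. By bond order is meant the Wiberg bond order in the IAO basis, by charge the IAO charge, at B3LYP-D3(BJ)/def2-SVP. What is left of each bond at the saddle point? The structure holds H4-C4 with a bond order of 0.61 at the transition state, C8-O7 with a bond order of 0.23 and H4-S9 with a bond order of 0.27. Around the ring the calculation gives C4-C8 with a bond order of 1.29, O7-C2 with a bond order of 1.54 and C2-S9 with a bond order of 1.29.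

What share of the journey does that represent? C8-O7 has covered 73% of the way to its product bond order, and H4-C4 has covered 36% of the way to its product bond order. H4-S9 has covered 29% of the way to its product bond order, and the three forming and breaking bonds have made 46% of their change in bond order on average. The step has a synchronicity of 0.71 at the transition state. The blind forecast that the transition state would be central holds: this is a central transition state.

In what sequence do the bonds move? Along the path H4-C4 lags behind C8-O7, and along the path H4-C4 and H4-S9 change together. Along the path the bonds change in one stage. What of the charge on O7? The computed values are -0.30 e on O7 at the reactant end of the path and then -0.46 e on O7 at the transition state.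

That leaves the energy, and here the convention has to be fixed before any figure can mean anything. The setting, unless another is named: electronic energy, ωB97M-V/def2-TZVP//B3LYP-D3(BJ)/def2-SVP, the gas phase, with a barrier measured from the minimum at the reactant end of the path. For the step as a whole there is an 8.1 kcal/mol reaction energy in electronic energy between the minima at the two ends of the path at ωB97M-V/def2-TZVP//B3LYP-D3(BJ)/def2-SVP in the gas phase.

Does a continuum medium move the height of the climb? The barrier, counted from the reactant at its lowest located minimum, falls by 1.5 kcal/mol on the way from the gas phase into the SMD (solvation model based on density) continuum model of acetonitrile, at B3LYP-D3(BJ)/def2-SVP, in electronic energy. The barrier, counted from the reactant at its lowest located minimum, moves by 0.8 kcal/mol on the way from the gas phase into the SMD (solvation model based on density) continuum model of toluene, at B3LYP-D3(BJ)/def2-SVP, in electronic energy: the two values count as about the same.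

And how much does the height depend on the method chosen? Level after level on the same structures (the saddle point and the minima on both sides, from B3LYP-D3(BJ)/def2-SVP), the barrier in electronic energy above the minimum at the reactant end of the path in the gas phase reads 29.6 kcal/mol at B3LYP-D3(BJ)/def2-SVP, 35.8 kcal/mol at M06-2X/6-311+G(d,p), 30.5 kcal/mol at PBE0-D3(BJ)/def2-TZVP, 32.2 kcal/mol at ωB97X-D/6-311+G(d,p) and 35.0 kcal/mol at ωB97M-V/def2-TZVP. The blind forecast of 38.0 kcal/mol for the barrier in electronic energy above the minimum at the reactant end of the path at ωB97M-V/def2-TZVP//B3LYP-D3(BJ)/def2-SVP in the gas phase came out 3.0 kcal/mol too high.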